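`CC(=O)[CH:2]=[N+:4]=[N-:5].C[C:6]#[C:8]C1CCCC1`

Look first at what sits on the reacting atoms. C2 carries an acetyl group and a hydrogen, and it is bonded to N4, with N5 at the end of the chain. Across from it lies the alkyne: C6 bears a methyl group and C8 a cyclopentyl ring. What do the two molecules do? Here is the reaction as drawn: `CC(=O)[CH:2]=[N+:4]=[N-:5].C[C:6]#[C:8]C1CCCC1>>CC(=O)[C@H:2]1[N:4]=[N:5][C:6](C)=[C:8]1C1CCCC1`. Two bonds form, C2-C8 and N5-C6, and a ring of five atoms closes.

The step drawn here, read from left to right, is a 1,3-dipolar cycloaddition of a diazo compound to an alkyne.

How high should the climb be? From the structures one would expect the acetyl group to pull electron density out of the dipole. The forecaster reasoned that the dipole would then want an electron-rich partner. It judged that two alkyl groups would make the alkyne a modest donor at best. The forecaster concluded that the frontier match would be mediocre. One would also expect an extra cost from bending the linear triple bond. The forecaster assumed that the new sigma bonds would release much electronic energy.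

Let us fix the ground first: unless something else is named, barriers are counted from the separated molecules and given in electronic energy, in the gas phase, at ωB97M-V/def2-TZVP//B3LYP-D3(BJ)/def2-SVP. The calculation gives a barrier that comes to 19.2 kcal/mol in electronic energy above the separated molecules at ωB97M-V/def2-TZVP//B3LYP-D3(BJ)/def2-SVP in the gas phase. For this barrier, the blind forecast of 18.0 kcal/mol for the barrier in electronic energy above the separated molecules at ωB97M-V/def2-TZVP//B3LYP-D3(BJ)/def2-SVP in the gas phase was 1.2 kcal/mol too low, which counts as a hit.

What happens when you leave bare electronic energy? Zero-point energy is the vibrational energy that a molecule keeps even in its lowest state. With that term included you get a barrier that comes to 20.4 kcal/mol in electronic energy with zero-point energy above the separated molecules at ωB97M-V/def2-TZVP//B3LYP-D3(BJ)/def2-SVP in the gas phase. For enthalpy you read a barrier that comes to 19.8 kcal/mol in enthalpy above the separated molecules at ωB97M-V/def2-TZVP//B3LYP-D3(BJ)/def2-SVP in the gas phase. In free energy you meet a barrier that comes to 35.0 kcal/mol in free energy (harmonic, 1 atm) above the separated molecules at ωB97M-V/def2-TZVP//B3LYP-D3(BJ)/def2-SVP in the gas phase. Treating the low modes after Grimme yields a barrier that comes to 34.8 kcal/mol in free energy (low modes after Grimme, 1 atm) above the separated molecules at ωB97M-V/def2-TZVP//B3LYP-D3(BJ)/def2-SVP in the gas phase. The standard state comes next, and there you reach a barrier that comes to 32.9 kcal/mol in free energy (low modes after Grimme, 1 M) above the separated molecules at ωB97M-V/def2-TZVP//B3LYP-D3(BJ)/def2-SVP in the gas phase.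

From where do you count? The complex is a starting point of its own, and from it you read a barrier that comes to 25.4 kcal/mol in electronic energy above the complex of the two partners at ωB97M-V/def2-TZVP//B3LYP-D3(BJ)/def2-SVP in the gas phase. The free-energy count from that complex stands at a barrier that comes to 26.9 kcal/mol in free energy (low modes after Grimme, 1 M) above the complex of the two partners at ωB97M-V/def2-TZVP//B3LYP-D3(BJ)/def2-SVP in the gas phase. Counted from the complex of the two partners the barrier in electronic energy at B3LYP-D3(BJ)/def2-SVP in the gas phase is 8.4 kcal/mol higher than counted from the separated molecules. The depth of the complex is no sharp number here: in a double-zeta basis close partners borrow each other's basis functions, and that lowers both the complex and the transition state by a few kcal/mol against the separated molecules.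

Where does the step lead? The path has a reaction energy of -42.3 kcal/mol in electronic energy between the minima at the two ends of the path at ωB97M-V/def2-TZVP//B3LYP-D3(BJ)/def2-SVP in the gas phase. It also shows a reaction energy of -37.7 kcal/mol in electronic energy between the minima at the two ends of the path at B3LYP-D3(BJ)/def2-SVP in the gas phase. The two sides have a reaction energy of -50.0 kcal/mol in electronic energy between the separate, relaxed molecules of the two sides at ωB97M-V/def2-TZVP//B3LYP-D3(BJ)/def2-SVP in the gas phase. The blind forecast of -40.0 kcal/mol for the reaction energy in electronic energy between the separate, relaxed molecules of the two sides at ωB97M-V/def2-TZVP//B3LYP-D3(BJ)/def2-SVP in the gas phase was 10.0 kcal/mol too high.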